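The 3-fluorophenyl member: `Fc1cccc([N:8]=[N+:4]=[N-:1])c1.N#C[C:7](C#N)=[CH2:2]>>N#C[C:7]1(C#N)[N:8](c2cccc(F)c2)[N:4]=[N:1][CH2:2]1`

The trimethylsilyl member: `C[Si](C)(C)[N:8]=[N+:4]=[N-:1].N#C[C:7](C#N)=[CH2:2]>>C[Si](C)(C)[N:8]1[N:4]=[N:1][CH2:2][C:7]1(C#N)C#N`

The pair shown is made of two reactions of a single class: each time, from left to right as drawn, a 1,3-dipolar cycloaddition of an azide to an alkene.

Same in both, noted once: the left-hand side holds the alkene, with two cyano groups on C7 and a bare methylene end at C2, and an azide whose chain runs N8, N4, N1, with a positive formal charge on N4 and a negative one on N1. The right-hand side of the 3-fluorophenyl member and of the trimethylsilyl member alike is one neutral molecule with a five-membered ring, running N8, N4, N1, C2, C7 and back to N8.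

Two bonds are new on the right: N8-C7 and N1-C2. No atom is cut off from its neighbour, but two double bonds of the left-hand side are gone: N8-N4 drops to a single bond, and so does C7-C2.

The one thing that differs between the members is the group on N8: a 3-fluorophenyl ring bonded through a ring carbon in the 3-fluorophenyl member, a trimethylsilyl group bonded through silicon in the trimethylsilyl member. Either way it stands directly on an atom whose bonds change. On the left-hand side, N8 is the end of the azide chain. On the right-hand side, N8 is a ring nitrogen, which puts the group next to C7 and next to N4. The fluorine of the 3-fluorophenyl member stands further off on both sides, at the meta position of its ring.

The reaction energies compared come from the single level B3LYP-D3(BJ)/def2-SVP, for the gas phase; the same structures, optimised at B3LYP-D3(BJ)/def2-SVP, are used for both kinds of energy, and the harmonic frequencies come from that level; for both members the reaction energy is taken between the separate, relaxed molecules of the two sides, right-hand side less left-hand side; lower means further towards the negative; at 1.0 kcal/mol or less apart, two reaction energies are too close to call; in the free energies the temperature is 298.15 K and each molecule is an ideal gas at 1 atm; where two molecules become one, the free motion of two is traded for vibration in one, and the entropy so lost puts the reaction energy in free energy above the electronic one.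

The reaction energies in electronic energy are -16.3 kcal/mol (the 3-fluorophenyl member) and -15.4 kcal/mol (the trimethylsilyl member); the two differ by 0.9 kcal/mol: too close to call.

For the reaction energy in free energy the calculation returns -0.7 kcal/mol for the 3-fluorophenyl member and 1.3 kcal/mol for the trimethylsilyl member; the two differ by 2.0 kcal/mol, with the 3-fluorophenyl member the lower.

The trimethylsilyl member's reaction energy less the 3-fluorophenyl member's equals the energy of an exchange on paper, in which the trimethylsilyl member's reaction runs forwards and the 3-fluorophenyl member's backwards.

From electronic energy to free energy, +15.6 kcal/mol is the shift of the 3-fluorophenyl member's reaction energy and +16.7 kcal/mol that of the trimethylsilyl member's; that takes the difference from +0.9 kcal/mol to +2.0 kcal/mol: a change of 1.1 kcal/mol.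

The count for this class covers 490 pairs built from 505 reactions: this change of the kind of energy shifts a reaction energy by 17.6 kcal/mol and the difference within a pair by 0.4 kcal/mol, median sizes; in eight pairs out of ten the difference changes by at most 0.7 kcal/mol; ranking is possible in electronic energy for 350 pairs: in free energy the ranking comes out the same in 320, opposite in 1, too close to call in 29; the pairs counted for the class include this pair.

Given a further pair from this class, the difference in electronic energy is kept as the estimate in free energy, with 0.7 kcal/mol either way covering eight cases out of ten; the lower member stays the lower in 320 of 350 pairs that can be ranked; a difference changes by 0.4 kcal/mol in the median, a reaction energy on its own shifts by 17.6 kcal/mol: at least twice as much; whether the harmonic treatment is right in itself, these counts do not say.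

This pair: a change of 1.1 kcal/mol in the difference, outside the 0.7 kcal/mol that covers eight pairs in ten; and a ranking is possible in free energy (the 3-fluorophenyl member lower) but not in electronic energy.

How often such an estimate holds was counted on some computed cases of the class; for further cases it may hold less often.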